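`CC(C)/[CH:2]=[S+:7]/[O-:8].c1cc([CH:3]=[CH2:9])co1>>CC(C)[C@H:2]1[S:7][O:8][CH2:9][C@@H:3]1c1ccoc1`

`CC(C)/[CH:2]=[S+:7]/[O-:8].C1CC1[CH:3]=[CH2:9]>>CC(C)[C@@H:2]1[S:7][O:8][CH2:9][C@H:3]1C1CC1`

The pair shown is made of two reactions of a single class: from left to right as drawn, a 1,3-dipolar cycloaddition of a sulfine (a thiocarbonyl oxide) to an alkene each time.

The same sulfine stands on the left-hand side of both reactions: C2 carries an isopropyl group and one hydrogen and is double-bonded to S7, which bears a formal positive charge and is singly bonded to O8, which bears a formal negative charge. Its partner on that side is in each case a monosubstituted alkene with the double bond C3-C9, where C3 carries one hydrogen and the varied group and C9 is a terminal methylene end. The right-hand side of each reaction is one neutral product with a five-membered ring, running from C2 through S7, O8, C9 and C3 back to C2. This ring holds two new bonds, C2-C3 and O8-C9. C2-S7 drops to a single bond, C3-C9 drops to a single bond, and the formal charges on S7 and O8 are gone. The one group changed is the substituent on C3: the 3-furyl group in the 3-furyl member, the cyclopropyl group in the cyclopropyl member. It sits directly on C3, an atom whose bonds change, on both sides: on an alkene carbon on the left-hand side, and on a ring carbon bonded to C2 and C9 on the right-hand side.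

The reaction energies compared come from the single level B3LYP-D3(BJ)/def2-SVP, for the gas phase; reaction energies are ranked with their signs, the more negative being the lower, and not ranked at 1.0 kcal/mol or less apart; the same structures, optimised at B3LYP-D3(BJ)/def2-SVP, are used for both kinds of energy, and the harmonic frequencies come from that level; a reaction energy is, for both members, the difference between the separate, relaxed molecules of the two sides, left-hand side subtracted from right-hand side; the zero-point-corrected energy of a molecule is its electronic energy together with what its harmonic vibrations hold at absolute zero.

In electronic energy the 3-furyl member shows a reaction energy of -41.6 kcal/mol, the cyclopropyl member one of -43.5 kcal/mol; the cyclopropyl member's reaction energy is the lower of the two, by 1.9 kcal/mol.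

The 3-furyl member's reaction energy in the zero-point-corrected energy amounts to -36.8 kcal/mol, the cyclopropyl member's to -38.5 kcal/mol: a difference of 1.7 kcal/mol, and the cyclopropyl member lies lower.

Run the cyclopropyl member's reaction forwards and the 3-furyl member's backwards, on paper: the energy of that exchange is the cyclopropyl member's reaction energy less the 3-furyl member's.

From electronic energy to the zero-point-corrected energy, +4.8 kcal/mol is the shift of the 3-furyl member's reaction energy and +5.0 kcal/mol that of the cyclopropyl member's; the difference was -1.9 kcal/mol and becomes -1.7 kcal/mol: a change of 0.2 kcal/mol.

In this class, where 480 pairs of 376 reactions are counted, the median sizes are 4.8 kcal/mol for the shift of a reaction energy and 0.2 kcal/mol for the change of a difference; in eight pairs out of ten the change stays at 0.4 kcal/mol or less; a lower member is named in electronic energy in 374 pairs; in the zero-point-corrected energy that member stays lower in 360, gives way in none, and the call is too close in 14; that count includes this pair.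

On a further pair from this class, take the difference in the zero-point-corrected energy to be its value in electronic energy: within 0.4 kcal/mol of that value eight times out of ten; of the 374 ranked pairs the ranking survives in 360; the 0.2 kcal/mol of a difference compares with 4.8 kcal/mol for a reaction energy on its own: at least double; whether the harmonic treatment is right in itself, these counts do not say.

The rule, applied to this pair, misses by 0.2 kcal/mol, within the 0.4 kcal/mol allowed; the ranking is the same both times: the cyclopropyl member lies lower in electronic energy and in the zero-point-corrected energy.

How often such an estimate holds was counted on some computed cases of the class; for further cases it may hold less often.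

The def2-SVP basis is too small for the bonds of oxidised sulfur. The electronic reaction energies are better taken from ωB97M-V/def2-TZVP, which on the same geometries gives -33.2 kcal/mol for the 3-furyl member and -35.2 kcal/mol for the cyclopropyl member.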